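On seeing the structures, the forecaster thought of a dipole adding across an alkene. In `CC(=O)[N-:8][N+:2](C)=[CH2:7].CNC(=O)[CH:6]=[CH2:9]>>CNC(=O)[C@H:6]1[N:8](C(C)=O)[N:2](C)[CH2:7][CH2:9]1` a carbon end and a nitrogen end, C7 and N8, sit on either side of the positively charged N2, and the alkene carbons C6 and C9 belong to an acrylamide. Partner A is `[CH2:7]=[N+:2](C)[N-:8]C(C)=O`, which bears N2, C7 and N8, and partner B is `[CH2:9]=[CH:6]C(=O)NC`, which bears C6 and C9. C7-C9 forms and N8-C6 forms, and the product `CNC(=O)[C@@H]1CCN(C)N1C(C)=O` contains a five-membered ring.

The forecaster reasoned that the acetyl group on N8 pulls electron density away from that nitrogen, and it reasoned that this shifts the reactivity of the dipole toward C7. It thought that the largest occupied-orbital coefficient of the alkene lies on the unsubstituted C9, while the amide on C6 was thought to draw density away from that carbon. The contact between C7 and C9 was therefore expected to be the tighter of the two at the saddle point, and the contact between N8 and C6 was expected to be the longer one. For the height of the barrier, the forecaster argued that the acetyl group stabilises the dipole and that the amide activates the alkene only weakly. The match in electron demand should then be imperfect, and the barrier should be neither small nor large. Both new bonds were expected to remain well short of their final lengths, with partial rehybridisation only, so the forecaster pictured a central transition state.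

The geometry of the optimised saddle point comes next; its shape is endo, with the acrylamide's carbonyl group s-cis to the reacting double bond beside it, and the path has a single stage. The carbon-carbon contact appears as C7-C9 at 2.32 Å at the transition state, against C7-C9 at 1.54 Å at the product end of the path. The blind forecast of 2.16 Å for C7-C9 at the transition state came out 0.16 Å too short. The nitrogen-carbon contact stands as N8-C6 at 2.33 Å, against N8-C6 at 1.48 Å at the product end of the path. For this second distance, the blind forecast of 2.50 Å for N8-C6 at the transition state came out 0.17 Å too long.

How far the bonding has changed at that geometry is read from bond orders; charges are IAO charges and bond orders are Wiberg bond orders in the IAO basis, at B3LYP-D3(BJ)/def2-SVP. The two contacts carry a C7-C9 bond order of 0.30 at the transition state and an N8-C6 bond order of 0.21. Within the partners, the calculation finds a C7-N2 bond order of 1.43 and a C9-C6 bond order of 1.62. Expressed as progress, on average the two forming bonds stand at 24% of their change in bond order. On the position along the path: the blind forecast that the transition state would be central does not hold: the transition state is early.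

The remaining question is the energy. As a convention, what follows is electronic energy at M06-2X/def2-TZVP on geometries from B3LYP-D3(BJ)/def2-SVP in the gas phase wherever nothing else is named, with each barrier counted from the complex of the two partners. The ring closure is accompanied by a -54.1 kcal/mol reaction energy in electronic energy between the minima at the two ends of the path at M06-2X/def2-TZVP//B3LYP-D3(BJ)/def2-SVP in the gas phase. The climb to the saddle point is a 7.8 kcal/mol barrier in electronic energy above the complex of the two partners at M06-2X/def2-TZVP//B3LYP-D3(BJ)/def2-SVP in the gas phase. The blind forecast of 14.0 kcal/mol for the barrier in electronic energy above the complex of the two partners at M06-2X/def2-TZVP//B3LYP-D3(BJ)/def2-SVP in the gas phase came out 6.2 kcal/mol too high.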